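`CS(=O)(=O)[c:12]1[cH:10][cH:8][c:11]([O:6][CH2:13][CH:3]=[CH2:4])[cH:5][cH:7]1>>CS(=O)(=O)[C:12]1=[CH:10][C@H:8]([CH2:4][CH:3]=[CH2:13])[C:11](=[O:6])[CH:5]=[CH:7]1`

`O[c:12]1[cH:10][cH:8][c:11]([O:6][CH2:13][CH:3]=[CH2:4])[cH:5][cH:7]1>>O[C:12]1=[CH:10][C@H:8]([CH2:4][CH:3]=[CH2:13])[C:11](=[O:6])[CH:5]=[CH:7]1`

Read from left to right, both reactions drawn here are of one class: each is a Claisen-type [3,3]-sigmatropic rearrangement of an allyl vinyl or allyl aryl ether, sulfide or amine.

Both reactions start from an allyl ether of a benzene ring, and both involve the same labelled atoms. Ring carbon C11 carries the ether oxygen O6, and O6 carries the allyl chain C13, C3, C4, with its double bond between C3 and C4. In each reaction, C8-C4 forms, joining the ring carbon C8, a neighbour of C11, to the terminal methylene carbon C4, and O6-C13 breaks. Within the chain, C3-C4 drops to a single bond and C13-C3 rises to a double bond. C11-O6 rises to a double bond, C8-C11 and C8-C10 drop to single bonds, and C10-C12 and C7-C5 rise to double bonds. The one change lies at C12, the ring carbon across from C11: the methylsulfonyl member carries a methylsulfonyl group there, the hydroxy member a hydroxy group. The group sits further off from the bond that forms and the bond that breaks: C10 stands between C12 and C8. Each product is a cyclohexadienone: C11 is a ketone carbon, C8 bears one hydrogen and the allyl chain, now attached through C4 with its double bond between C3 and C13, and C12 keeps its group.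

The energies at both levels rest on the geometries optimised at B3LYP-D3(BJ)/def2-SVP; two barriers that lie 1.0 kcal/mol or less apart count as too close to call; every barrier below is an electronic energy in the gas phase; for either member a barrier is the height above the reactant at its lowest located minimum. The barriers at B3LYP-D3(BJ)/def2-SVP are 34.9 kcal/mol for the methylsulfonyl member and 32.7 kcal/mol for the hydroxy member: the two lie 2.2 kcal/mol apart, and the hydroxy member has the lower barrier. The methylsulfonyl member's barrier stands at 40.7 kcal/mol and the hydroxy member's at 39.0 kcal/mol at ωB97M-V/def2-TZVP: the hydroxy member has the lower barrier, by 1.7 kcal/mol. Between B3LYP-D3(BJ)/def2-SVP and ωB97M-V/def2-TZVP the two barriers move by +5.8 kcal/mol (the methylsulfonyl member) and +6.3 kcal/mol (the hydroxy member); the gap, the hydroxy member's barrier less the methylsulfonyl member's, goes from -2.2 kcal/mol to -1.7 kcal/mol: a move of 0.5 kcal/mol. With 1,459 pairs of 1,490 reactions of this class counted, 6.2 kcal/mol is the median size of a barrier's move and 0.5 kcal/mol that of a gap's; eight of ten gaps move by 1.1 kcal/mol or less; of the 841 pairs whose gap is called at B3LYP-D3(BJ)/def2-SVP, the order at ωB97M-V/def2-TZVP is the same in 701, the reverse in 2 and too close to call in 138; this pair is one of those counted. Should a further pair of this class come up, what the gap is at B3LYP-D3(BJ)/def2-SVP serves as the estimate at ωB97M-V/def2-TZVP, and eight of ten stay within 1.1 kcal/mol of that; a barrier by itself moves by 6.2 kcal/mol in the median, at least twice as far as a gap (0.5 kcal/mol); none of these numbers says how accurate either level is. Worked on this pair: a move of 0.5 kcal/mol, within the allowance of 1.1 kcal/mol; and the order stands: the lower barrier is the hydroxy member's at B3LYP-D3(BJ)/def2-SVP and at ωB97M-V/def2-TZVP.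

How often such an estimate holds was counted on some computed cases of the class; for further cases it may hold less often.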